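The bonds to be made and broken are named by the labels in `C[N+:9](C)([O-:6])[CH2:2]/[CH:5]=[CH:7]/c1cccc(Cl)c1>>C[N:9](C)[O:6][C@H:7](c1cccc(Cl)c1)[CH:5]=[CH2:2]`. C7-O6 forms and C2-N9 breaks. C5-C2 rises to a double bond, and C7-C5 drops to a single bond. On the left of the arrow stands an amine oxide: N9 carries two methyl groups, the oxygen O6 and the methylene carbon C2, so it bears a formal positive charge, and O6 bears the formal negative charge. C2 is joined to C5, and C5 is joined to C7 by a double bond drawn trans. C7 carries a six-membered chlorophenyl ring, with the chlorine meta to the ring carbon bonded to C7. O6, N9, C2, C5 and C7 thus form an unbranched chain of five atoms, with O6 at one end and C7 at the other. The new bond joins these two ends, and the bond that breaks lies inside the chain. The nitrogen-oxygen bond stands on both sides of the arrow. On the right, N9 is a neutral amine nitrogen bearing the two methyl groups and O6, and O6 bridges N9 and C7, so both formal charges are gone. The three-carbon unit is attached through C2 on the left and through C7 on the right. C5 and C2 now make up a vinyl group with a terminal methylene. C7 bears a hydrogen, the chlorophenyl ring, O6 and C5, four different groups, so the product has a stereocentre that the reactant lacks, and it is drawn as one enantiomer. How high is the saddle point between these two structures?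

Each number in a solvent rests on single points at the gas-phase geometries, in electronic energy at B3LYP-D3(BJ)/def2-SVP, and is set against the gas phase; the barrier is counted from the minimum at the reactant end of the path; up to 0.5 kcal/mol counts as about the same. The calculation finds a barrier of 9.3 kcal/mol in the gas phase. The conductor-like model raises the barrier by 4.6 kcal/mol in acetonitrile and raises it by 2.4 kcal/mol in toluene. SMD raises the barrier by 3.6 kcal/mol in acetonitrile and raises it by 1.8 kcal/mol in toluene. For acetonitrile SMD leaves the barrier 1.0 kcal/mol below the conductor-like model's, the larger of the two gaps between the models. Charges are IAO charges. The labelled atoms are the oxide oxygen O6, the nitrogen N9, the methylene carbon C2 and the alkene carbons C5 and C7; at them C7-O6 forms, C2-N9 breaks, C5-C2 rises to a double bond and C7-C5 drops to a single bond. At the transition state the labelled atoms bear 0.34 e less charge, signs aside, than at the reactant end of the path. In every 100 steps computed alike whose labelled atoms bear over 0.10 e less charge, signs aside, at the transition state, acetonitrile in the conductor-like model lowers the barrier in 31, raises it in 33 and leaves it about the same in 36: this step belongs to the 33 with the higher barrier; in SMD acetonitrile raises this step's barrier. On the same geometries the more reliable ωB97M-V/def2-TZVP gives this step a gas-phase barrier of 20.3 kcal/mol.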